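Bonds to make and break in `CCC(=O)/[C:2](=[C:9](\C)[N-:4][N+:8]#[C:10]C)[CH3:5]>>CCC(=O)[C:2](/[C:9](C)=[N:4]\[N:8]=[CH:10]\C)=[CH2:5]`: H5-C10 forms and H5-C5 breaks.

Reading the left side atom by atom: C5 is a methyl carbon on C2. C2 also carries the ketone carbonyl with its ethyl group, and it is double-bonded to C9. C9 carries a methyl group and N4. N4 bears the formal negative charge, N8 bears the formal positive charge, and N8 is triple-bonded to C10, which carries the other methyl group. The atoms between C5 and C10 along the chain are C2, C9, N4 and N8, so four atoms separate the carbon that gives up H5 from the carbon that takes it.

Now the right side: both formal charges are gone and C10 carries the former H5. C5-C2 rises to a double bond. C9-N4 rises to a double bond. C2-C9 drops to a single bond. N8-C10 goes from triple to double as drawn.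

The step drawn here, read from left to right, is a [1,6] shift of hydrogen from a methyl group, cis to the dipole on the far carbon of the vinyl group, to the nitrile carbon of an N-vinyl nitrile imine, giving an azine. This shift is one of two rival steps of this nitrile imine, and this calculation does not show it to beat the other, ring closure to a 4H-pyrazole.

For these notes the subject is how this one saddle point reads at different levels. The saddle point and the minima on both sides were optimised at B3LYP-D3(BJ)/def2-SVP, in gas phase. The entries for M06-2X/6-311+G(d,p) and M06-2X/def2-TZVP are single points on those geometries.

Open questions: what does moving to each of these two levels do to the barrier? How high is the barrier at each level? And what is the reaction energy at each?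

Convention for these notes: unless something else is named, barriers are counted from the reactant at its lowest located minimum and given in electronic energy, in the gas phase, at B3LYP-D3(BJ)/def2-SVP.

Shifts come next, taking the two single-point levels in the order of their basis sets. In electronic energy in the gas phase, the change from B3LYP-D3(BJ)/def2-SVP to M06-2X/6-311+G(d,p)//B3LYP-D3(BJ)/def2-SVP raises the barrier, counted from the reactant at its lowest located minimum, by 1.8 kcal/mol. Same question for the other basis set. In electronic energy in the gas phase, the change from B3LYP-D3(BJ)/def2-SVP to M06-2X/def2-TZVP//B3LYP-D3(BJ)/def2-SVP raises the barrier, counted from the reactant at its lowest located minimum, by 3.0 kcal/mol.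

Now the barriers themselves, with the geometry's own level at the head. Level after level on the same structures (the saddle point and the minima on both sides, from B3LYP-D3(BJ)/def2-SVP), the barrier in electronic energy above the reactant at its lowest located minimum in the gas phase reads 23.2 kcal/mol at B3LYP-D3(BJ)/def2-SVP, 25.0 kcal/mol at M06-2X/6-311+G(d,p) and 26.2 kcal/mol at M06-2X/def2-TZVP.

Last, the reaction energy, in the same order of levels. The geometry's own level has a reaction energy that comes to -19.1 kcal/mol in electronic energy between the reactant and the product, each at its lowest located minimum at B3LYP-D3(BJ)/def2-SVP in the gas phase. The next entry is a reaction energy that comes to -26.4 kcal/mol in electronic energy between the reactant and the product, each at its lowest located minimum at M06-2X/6-311+G(d,p)//B3LYP-D3(BJ)/def2-SVP in the gas phase. The final entry is a reaction energy that comes to -24.0 kcal/mol in electronic energy between the reactant and the product, each at its lowest located minimum at M06-2X/def2-TZVP//B3LYP-D3(BJ)/def2-SVP in the gas phase.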